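In `C/[C:5](O)=[N:1]\[C:3](N)=[CH:9]\C>>C[C:5]1(O)[N:1]=[C:3](N)[CH:9]1C`, the bond to be made is C5-C9, and the bonds to be rewritten are C3-C9, C3-N1 and C5-N1. The bonds that change in this step: a carbon-carbon bond forms, a carbon-nitrogen single bond becomes a double bond, a carbon-carbon double bond becomes a single bond and a carbon-nitrogen double bond becomes a single bond; the members of its class, steps that start from one molecule, drawn from a public data set and recomputed here, share this pattern. For the class it counts which bonds change and which of them share an atom, nothing else in the molecule; no member has more than 10 non-hydrogen atoms.

The starting material is a single open-chain molecule, and the part of it that matters on the drawing is the run of atoms C5, N1, C3, C9. C5 carries a methyl group and a hydroxyl group and has its double bond to N1. C3 carries an amino group and has its double bond to C9. C9 carries one hydrogen and a methyl group. The single bond C3-N1 links the two double bonds, and C5 and C9 are the two ends of the run.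

Joining those ends is the whole job: C5-C9 forms, C3-C9 drops to a single bond, C3-N1 rises to a double bond and C5-N1 drops to a single bond. The product is a four-membered ring with its one double bond between C3 and N1. C5 now bears the methyl group, the hydroxyl group and two ring bonds, all single. C9 bears its hydrogen, its methyl group and two ring bonds, all single. C3 bears the amino group.

B3LYP-D3(BJ)/def2-SVP, gas phase, for energies, geometries and harmonic frequencies alike; in this class one molecule passes through the saddle point, and both barriers count from the minimum at the reactant end of the path. Zero-point energy is what a molecule's vibrations keep at absolute zero; a barrier takes in its change from starting point to saddle point. A correction of -0.7 kcal/mol leads from this step's barrier of 31.5 kcal/mol in electronic energy to 30.8 kcal/mol with zero-point energy. 190 of this class's steps give a median correction of -0.9 kcal/mol; their middle four fifths span -1.7 kcal/mol to -0.4 kcal/mol; the step told here lies inside that range. To estimate a further step of this class, take 0.9 kcal/mol off its electronic barrier and expect to be within 0.8 kcal/mol, as for at least four in five counted steps. Here: 30.6 kcal/mol with the median correction, 30.8 kcal/mol by the calculation: 0.2 kcal/mol apart, inside the margin.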